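The forecaster saw the two drawn structures, the list of bonds that change, and the level and medium of the intended calculation; it saw no energy, no length and no bond order. The reactant is `Cc1[nH]c(=O)[nH]c1C`, a five-membered ring holding two ring nitrogens, each bearing a hydrogen, a carbonyl carbon between them, and two ring carbons that each carry a methyl group. The product is `[H]/N=C(\C)[C@]1(C)NC1=O`, in which a three-membered ring holds the carbonyl carbon, one nitrogen and a quaternary carbon, and an imine group hangs outside that ring. With labels the step reads `C[c:3]1[c:4](C)[nH][c:5](=O)[nH:6]1>>[H]/[N:6]=[C:3](\C)[C@:4]1(C)N[C:5]1=O`. Two bonds form or break as drawn: C5-C4 forms, and N6-C5 breaks. No hydrogen moves and no atom leaves the molecule. The reacting atoms C3, C4, C5 and N6 make up a ring of four atoms at the saddle point.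

From these structures the forecaster reasoned that the step is a shift of C5 from N6 to C4. The forecaster judged that the bond to be broken should be a strong amide-type link within a delocalised ring. It reasoned that the product would give up that delocalisation and would place a carbonyl group in a three-membered ring, so that the product should lie high in energy. The forecaster concluded that the saddle point would therefore look like the product. It expected the new bond to C4 to be well on its way there, and it expected the old bond to N6 to be stretched beyond its amide length while still holding C5 in a bridging position. The forecaster argued that the barrier would have to pay for the cost of the product and for the reorganisation of the ring on top of it, so a very high barrier was expected.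

The geometry comes before the energy. The calculation starts from N6-C5 measuring 1.39 Å at the reactant end of the path, and at the saddle point it gives lengths of 1.99 Å for C5-C4 and 2.19 Å for N6-C5 at the transition state. The new bond ends with C5-C4 measuring 1.49 Å at the product end of the path. How far each bond has gone needs a definition: by bond order is meant the Wiberg bond order in the IAO basis, by charge the IAO charge, at B3LYP-D3(BJ)/def2-SVP. On that scale the calculation gives a C5-C4 bond order of 0.27 at the transition state and an N6-C5 bond order of 0.25. In terms of progress, N6-C5 has made 80% of its change in bond order, whereas C5-C4 has made 30% of its change in bond order. Accordingly, N6-C5 is further along than C5-C4 at the transition state, and on average the two forming and breaking bonds stand at 55% of their change in bond order at the transition state. The two bonds that flank C3 take part as well: the calculation finds an N6-C3 bond order of 1.54 and a C3-C4 bond order of 1.28. The charges describe the departing nitrogen and the migrating carbon. The calculation has N6 with a charge of -0.31 e at the reactant end of the path and N6 with a charge of -0.56 e at the transition state. For the carbonyl carbon it gives C5 with a charge of 0.47 e at the reactant end of the path and C5 with a charge of 0.56 e at the transition state. As to the course of the path, the path runs in one stage, and along the path N6-C5 changes before C5-C4.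

For the energies a convention is needed: barriers are counted from the minimum at the reactant end of the path; unless something else is named they are given in electronic energy, in the gas phase, at ωB97M-V/def2-TZVP//B3LYP-D3(BJ)/def2-SVP. The calculation gives a reaction energy of 52.4 kcal/mol in electronic energy between the minima at the two ends of the path at ωB97M-V/def2-TZVP//B3LYP-D3(BJ)/def2-SVP in the gas phase. For the climb to the saddle point it gives a barrier of 84.7 kcal/mol in electronic energy above the minimum at the reactant end of the path at ωB97M-V/def2-TZVP//B3LYP-D3(BJ)/def2-SVP in the gas phase.

The verdicts can now be taken item by item. On the forming bond, the blind forecast of 1.95 Å for C5-C4 at the transition state came out 0.04 Å too short, which counts as a hit. On the breaking bond, the forecast of 1.85 Å for N6-C5 came out 0.34 Å too short. On the place of the saddle point along the path, the blind forecast that the transition state would be late does not hold: this is a central transition state. On the height of the saddle point, the blind forecast of 68.0 kcal/mol for the barrier in electronic energy above the minimum at the reactant end of the path at ωB97M-V/def2-TZVP//B3LYP-D3(BJ)/def2-SVP in the gas phase came out 16.7 kcal/mol too low.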